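Notes to self on this step: `C[C:4](=O)[N:9](C)/[CH:7]=[N:8]/C(F)F>>C[C:4](=O)[N:8](C(F)F)/[CH:7]=[N:9]/C`. The forecaster pictured C4 partly bound to both nitrogens at the saddle point and roughly tetrahedral there. The step drawn here, read from left to right, is a 1,3-shift of an acyl group between the two nitrogens of an amidine.

From the drawing: on the left the acetyl group sits on N9, which also carries a methyl group. C7 joins N9 to N8, with the double bond on the C7-N8 side, and N8 carries the difluoromethyl group. On the right the acetyl group sits on N8, and the double bond lies on the N9-C7 side. The methyl and difluoromethyl groups stay on their own nitrogens. The two sides are isomers, the same atoms in a new arrangement. C4 keeps its methyl group and its oxygen throughout, and C7 stays bonded to both nitrogens. C4-N8 forms and C4-N9 breaks. N9-C7 rises to a double bond and C7-N8 drops to a single bond. No bond to hydrogen changes in the drawing.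

The forecaster reasoned that N8 would have to reach C4 with its lone pair at a poor angle. It reasoned that the amide link on N9 would lose its stabilisation on the way out. Both costs should show up in the barrier. The forecaster argued that the difluoromethyl group on N8 should pull electron density away and leave a weaker nucleophile. It expected the acetyl group on N8 to enjoy less amide stabilisation than the acetyl group on N9. The forecaster inferred that the transition state should lie past the midpoint. C4-N8 should already be a little shorter than C4-N9 there. Both partial bonds should be stretched past an ordinary carbon-nitrogen single bond. The forecaster concluded with one figure for the barrier, one figure for each partial bond and a late transition state.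

Now the calculation, with the height of the climb up front. Barriers are counted from the minimum at the reactant end of the path; unless something else is named they are given in electronic energy, in the gas phase, at B3LYP-D3(BJ)/def2-TZVP//B3LYP-D3(BJ)/def2-SVP. The climb comes out as a barrier in electronic energy above the minimum at the reactant end of the path at B3LYP-D3(BJ)/def2-TZVP//B3LYP-D3(BJ)/def2-SVP in the gas phase that comes to 37.8 kcal/mol. The blind forecast of 31.0 kcal/mol for the barrier in electronic energy above the minimum at the reactant end of the path at B3LYP-D3(BJ)/def2-TZVP//B3LYP-D3(BJ)/def2-SVP in the gas phase came out 6.8 kcal/mol too low. Next comes a reaction energy of 4.4 kcal/mol in electronic energy between the minima at the two ends of the path at B3LYP-D3(BJ)/def2-TZVP//B3LYP-D3(BJ)/def2-SVP in the gas phase.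

Geometry now, starting with the bond that has to go. The optimised structures have C4-N9 at 1.42 Å at the reactant end of the path and C4-N9 at 1.86 Å at the transition state. The forecast of 1.78 Å for C4-N9 came out 0.08 Å too short, which counts as a hit. The incoming bond is the partner in this exchange. The transition state holds C4-N8 at 1.83 Å. The forecast of 1.72 Å for C4-N8 came out 0.11 Å too short, which counts as a hit. The path closes with C4-N8 at 1.42 Å at the product end of the path.

A convention to keep in mind for the rest of these notes: charges are IAO charges and bond orders are Wiberg bond orders in the IAO basis, at B3LYP-D3(BJ)/def2-SVP. What do the atoms that trade partners carry? The calculation assigns a charge of 0.44 e on C4 at the reactant end of the path and a charge of 0.46 e on C4 at the transition state. For the nitrogen losing the acetyl group it assigns a charge of -0.15 e on N9 at the reactant end of the path and a charge of -0.23 e on N9 at the transition state. The nitrogen receiving it has a charge of -0.37 e on N8 at the reactant end of the path and a charge of -0.33 e on N8 at the transition state.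

And the bonds themselves, at the top of the climb? The computed structure has C4-N8 with a bond order of 0.50 and C4-N9 with a bond order of 0.46. Around C7 it carries N9-C7 with a bond order of 1.59 and C7-N8 with a bond order of 1.33.

How far along is the step at that point? C4-N8 stands at 46% of its change in bond order, and C4-N9 stands at 57% of its change in bond order. On average the two forming and breaking bonds stand at 52% of their change in bond order. The blind forecast that the transition state would be late does not hold: the transition state is central.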